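In `COC(=O)[N-:9][N+:8](C)=[CH2:2].C[Se][CH:4]=[CH2:5]>>COC(=O)[N:9]1[N:8](C)[CH2:2][C@@H:4]([Se]C)[CH2:5]1`, a methoxycarbonyl group sits on N9, a methyl group on N8 and a methylseleno group on C4. The step drawn here, read from left to right, is a 1,3-dipolar cycloaddition of an azomethine imine to an alkene. One molecule, `[CH2:2]=[N+:8](C)[N-:9]C(=O)OC`, presents a chain of three reacting atoms, N9, N8 and C2: N9 carries a formal negative charge and is singly bonded to N8, N8 carries a formal positive charge and a double bond to C2, and C2 is a methylene end with two hydrogens. The other molecule, `[CH2:5]=[CH:4][Se]C`, is an alkene with a double bond between C4 and C5. C4 bears the selenium atom and one hydrogen, and C5 is a methylene end with two hydrogens. C2 is joined to C4 in the new bond C2-C4, and N9 is joined to C5 in the new bond N9-C5. C2-N8 drops to a single bond, and C4-C5 drops to a single bond. The transition state is exo, the reference group being the methylseleno group. The product `COC(=O)[N:9]1[CH2:5][C@H:4]([Se]C)[CH2:2][N:8]1C` holds a new five-membered ring of N9, N8, C2, C4 and C5 and carries no formal charges. C2 and C5 are now ring methylene groups, and C4 is a stereocentre bearing the methylseleno group. One level throughout, B3LYP-D3(BJ)/def2-SVP, geometries and harmonic frequencies included; 298.15 K, ideal gases at 1 atm each; in this class two molecules meet at the saddle point; each barrier is taken from the separated molecules. To reach a free energy of activation the electronic barrier is corrected for zero-point energy, for thermal enthalpy and, through minus the temperature times its change, for entropy. The electronic barrier of this step, 2.7 kcal/mol, becomes 17.1 kcal/mol in free energy: the correction amounts to +14.4 kcal/mol. The entropy term alone comes to +13.4 kcal/mol: at the saddle point two molecules move as one unit, and free motion has turned into vibration. Over 101 counted steps of the class: a median correction of +14.6 kcal/mol, +13.8 kcal/mol to +15.4 kcal/mol for four in five; this step's correction lies inside that range. Adding 14.6 kcal/mol to the electronic barrier of each of these steps gave the one in free energy to within 0.8 kcal/mol in at least four cases in five: the margin to keep. Applied here the rule yields 17.3 kcal/mol, the calculation 17.1 kcal/mol; that leaves 0.2 kcal/mol, which is inside the margin.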